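What does exchanging a methoxy group for a 3-fluorophenyl group do to a silyl shift around a five-membered carbon ring? The two reactants are `CO[C:9]1=[CH:7][CH:4]=[CH:1][C@@H:2]1[SiH3:3]` and `Fc1cccc([C:9]2=[CH:7][CH:4]=[CH:1][C@@H:2]2[SiH3:3])c1`. In both, the ring runs from C2 through C9, C7, C4 and C1 back to C2. The silyl group sits on C2, and C9, its neighbour in the ring, carries the group that varies. Everything else in the two molecules is identical. For the methoxy member the step is `CO[C:9]1=[CH:7][CH:4]=[CH:1][C@@H:2]1[SiH3:3]>>CO[C@@:9]1([SiH3:3])[CH:7]=[CH:4][CH:1]=[CH:2]1`, and the 3-fluorophenyl member undergoes the same change of bonds. Si3-C9 forms and Si3-C2 breaks. Within the ring, C2-C1 and C7-C4 each rise to a double bond, while C9-C7 and C4-C1 each drop to a single bond. The varied group therefore stands on an atom that gains a bond: C9 receives the silicon. Three questions are open. How high is the barrier with each group? How do the two bonds to silicon compare at each transition state? Where does each step end?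

Unless something else is named, an energy here is an electronic energy at ωB97M-V/def2-TZVP on geometries from B3LYP-D3(BJ)/def2-SVP in the gas phase, and a barrier is counted from the reactant at its lowest located minimum. In the calculation, from the methoxy member to the 3-fluorophenyl member the barrier in electronic energy above the reactant at its lowest located minimum at ωB97M-V/def2-TZVP//B3LYP-D3(BJ)/def2-SVP in the gas phase goes down by 4.8 kcal/mol, from 19.3 kcal/mol to 14.5 kcal/mol.

The transition states come next. The varied group stands on C9. The next bond to ask about is the incoming one, Si3-C9. The optimised structures have an Si3-C9 distance of 2.13 Å at the transition state of the methoxy member and an Si3-C9 distance of 2.16 Å at the transition state of the 3-fluorophenyl member. The departing bond, Si3-C2, belongs to the carbon beside the varied group. For this bond, Si3-C2 at the transition state of the methoxy member, 2.24 Å, is longer than that bond at the transition state of the 3-fluorophenyl member, 2.18 Å. Within each structure, Si3-C2 at the transition state of the methoxy member, 2.24 Å, is longer than Si3-C9, 2.13 Å, whereas Si3-C9 at the transition state of the 3-fluorophenyl member, 2.16 Å, and Si3-C2, 2.18 Å, are about the same.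

How far have these two bonds come at the saddle point? Bond orders are Wiberg bond orders in the IAO basis, at B3LYP-D3(BJ)/def2-SVP. On this measure, the mean share of their change in bond order that the two forming and breaking bonds have made at the transition state of the 3-fluorophenyl member, 53%, is smaller than that at the transition state of the methoxy member, 60%. How evenly do they change? Here, the synchronicity at the transition state of the methoxy member, 0.99, and that at the transition state of the 3-fluorophenyl member, 1.00, are about the same. As for the position on the path, the transition state of the methoxy member is late, and the transition state of the 3-fluorophenyl member is central.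

Both products, `CO[C:9]1([SiH3:3])[CH:7]=[CH:4][CH:1]=[CH:2]1` and `Fc1cccc([C:9]2([SiH3:3])[CH:7]=[CH:4][CH:1]=[CH:2]2)c1`, carry the silyl group and the varied group on C9. For these end points, the computed comparison is that the reaction energy in electronic energy between the separate, relaxed molecules of the two sides at ωB97M-V/def2-TZVP//B3LYP-D3(BJ)/def2-SVP in the gas phase for the methoxy member, 14.1 kcal/mol, is higher than that for the 3-fluorophenyl member, 5.3 kcal/mol. Back at the barrier, the barrier in electronic energy above the reactant at its lowest located minimum at B3LYP-D3(BJ)/def2-SVP in the gas phase for the methoxy member, 20.9 kcal/mol, is higher than that for the 3-fluorophenyl member, 17.1 kcal/mol.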